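How high is the barrier of this step, and how far does that number differ from one level of theory to another?

Two bonds form and two bonds break in `CC[S@:7](=O)C(F)F.C[C:4](=[O:3])[O:2][OH:6]>>CC[S@:7](=O)(C(F)F)=[O:6].C[C:4]([OH:3])=[O:2]`: S7-O6 and H6-O3 form, O6-H6 and O6-O2 break. Read the two sides atom by atom. On the left, O6 carries H6 and is joined to O2, and O2 is joined to C4, which also bears O3 as a carbonyl oxygen. The sulfur S7 holds one oxygen, an ethyl group and a difluoromethyl group. On the right, O6 stands on S7 as a second oxygen, and the former H6 stands on O3. C4-O3 drops to a single bond and O2-C4 rises to a double bond.

As drawn, from left to right, this step is an oxidation of a sulfoxide to a sulfone by a peracid. The barrier is computed for the neutral sulfoxide and the neutral peracid in the gas phase, so it gives no rate, and this step alone does not show how a sulfoxide compares with its sulfide.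

The saddle point and the minima on both sides were optimised at B3LYP-D3(BJ)/def2-SVP, and that is the geometry's own level. Every other level here is a single point on those structures. Three questions stand open. What does going to each other level do to the barrier? How high is the barrier at each of them? What is the reaction energy at each?

For all that comes, unless something else is named, an energy here is an electronic energy at B3LYP-D3(BJ)/def2-SVP in the gas phase, and a barrier is counted from the separated molecules.

Take the shifts one level at a time, in the order that the names suggest. We open with the name that shares its stem with the geometry's own level, and in electronic energy in the gas phase, the change from B3LYP-D3(BJ)/def2-SVP to B3LYP/6-31G(d)//B3LYP-D3(BJ)/def2-SVP raises the barrier, counted from the separated molecules, by 3.4 kcal/mol. Another name now enters, with two basis sets in turn, and for the first of them, in electronic energy in the gas phase, the change from B3LYP-D3(BJ)/def2-SVP to M06-2X/6-311+G(d,p)//B3LYP-D3(BJ)/def2-SVP raises the barrier, counted from the separated molecules, by 15.7 kcal/mol. With the second basis set of that name, in electronic energy in the gas phase, the change from B3LYP-D3(BJ)/def2-SVP to M06-2X/def2-TZVP//B3LYP-D3(BJ)/def2-SVP raises the barrier, counted from the separated molecules, by 16.4 kcal/mol. For the remaining level, in electronic energy in the gas phase, the change from B3LYP-D3(BJ)/def2-SVP to ωB97X-D/6-311+G(d,p)//B3LYP-D3(BJ)/def2-SVP raises the barrier, counted from the separated molecules, by 11.5 kcal/mol.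

Now the barriers themselves, starting at the geometry's own level and keeping the same order: one set of structures, the saddle point and the minima on both sides as optimised at B3LYP-D3(BJ)/def2-SVP, gives a barrier in electronic energy above the separated molecules in the gas phase of 8.1 kcal/mol at B3LYP-D3(BJ)/def2-SVP, 11.5 kcal/mol at B3LYP/6-31G(d), 23.8 kcal/mol at M06-2X/6-311+G(d,p), 24.5 kcal/mol at M06-2X/def2-TZVP and 19.6 kcal/mol at ωB97X-D/6-311+G(d,p).

The two ends of the step remain. Starting again at the geometry's own level, the calculation has a reaction energy of -52.1 kcal/mol between the separate, relaxed molecules of the two sides, in electronic energy at B3LYP-D3(BJ)/def2-SVP in the gas phase. Taking the levels in the same order, there is a reaction energy of -53.2 kcal/mol between the separate, relaxed molecules of the two sides, in electronic energy at B3LYP/6-31G(d)//B3LYP-D3(BJ)/def2-SVP in the gas phase. The next name carries a reaction energy of -54.2 kcal/mol between the separate, relaxed molecules of the two sides, in electronic energy at M06-2X/6-311+G(d,p)//B3LYP-D3(BJ)/def2-SVP in the gas phase. Its second basis set brings a reaction energy of -67.6 kcal/mol between the separate, relaxed molecules of the two sides, in electronic energy at M06-2X/def2-TZVP//B3LYP-D3(BJ)/def2-SVP in the gas phase. Finally there is a reaction energy of -55.7 kcal/mol between the separate, relaxed molecules of the two sides, in electronic energy at ωB97X-D/6-311+G(d,p)//B3LYP-D3(BJ)/def2-SVP in the gas phase. Outside that comparison, ωB97M-V/def2-TZVP, which benchmarks usually find more accurate, gives this step a barrier of 21.0 kcal/mol on the same geometries.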